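`CC(=O)[N-:9]/[N+:4](C)=[N:2]/C.C[C:7](CC#N)=[CH2:3]`

Start with the bonds that have to be made, N2-C3 and N9-C7, and the bonds that drop to a single bond, N2-N4 and C3-C7, and read them all from the reaction as drawn: `CC(=O)[N-:9]/[N+:4](C)=[N:2]/C.C[C:7](CC#N)=[CH2:3]>>CC(=O)[N:9]1[N:4](C)[N:2](C)[CH2:3][C@:7]1(C)CC#N`. The step drawn here, read from left to right, is a 1,3-dipolar cycloaddition of an azimine to an alkene.

What is each molecule? On the left stands `C/[N:2]=[N+:4](\C)[N-:9]C(C)=O`, an open chain of three nitrogen atoms: N9, N4 and N2. N9 carries the formal negative charge and an acetyl group. N4, in the middle, carries the formal positive charge and a methyl group, and it is joined to N2 by a double bond. N2 carries a methyl group of its own. Which atoms are the ends of this chain? They are N9 and N2, and these are the two nitrogens that take up new bonds.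

The partner is `[CH2:3]=[C:7](C)CC#N`, with its double bond between C3 and C7. C3 is a methylene end, bearing two hydrogens. C7 bears a methyl group and a cyanomethyl group. Which end meets which? N2 meets the methylene end C3, and N9 meets the substituted carbon C7.

What is new in the product, `CC(=O)[N:9]1[N:4](C)[N:2](C)[CH2:3][C@:7]1(C)CC#N`? It has a ring of five atoms, with N9, N4 and N2 in a row, closed through C3 and C7. C7 is now a stereocentre bearing N9, C3, the methyl group and the cyanomethyl group, and the drawing has lost both formal charges. At the saddle point of this step the reacting atoms form a ring of five atoms, and the transition state is exo.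

The geometries come from B3LYP-D3(BJ)/def2-SVP; the barriers, electronic energies in the gas phase, count from the separated molecules. +8.4 kcal/mol: by so much this step's barrier moves from B3LYP-D3(BJ)/def2-SVP, 4.2 kcal/mol, to ωB97M-V/def2-TZVP, 12.6 kcal/mol. Of its class 154 steps are computed alike: for them that move has a median of +7.6 kcal/mol, and eight of ten lie between +5.4 kcal/mol and +9.5 kcal/mol: this step lies inside that span. What to allow for on a next step of this class computed alike: 2.2 kcal/mol around the barrier at B3LYP-D3(BJ)/def2-SVP with the class's median added, as in eight of ten or more of these steps. For this step the sum is 11.8 kcal/mol and the barrier at ωB97M-V/def2-TZVP 12.6 kcal/mol: 0.8 kcal/mol apart, within the allowance.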